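Student: How high is the barrier when the methoxy group in `C=C(OC)/C(N)=C\O` shifts to the far carbon, and what does the saddle point look like?

Tutor: Let me begin with a forecaster who saw only the structures. The forecaster thought at once of a shift of an alkoxy group between the two outer carbons of a three-carbon unit. It reasoned that such a shift should be hard to bring about, so the barrier should be high. The forecaster argued that the amino group and the hydroxyl group could steady positive charge on the carbon unit as the oxygen loosened, so the barrier should be softened somewhat; it was probably mistaken about the amino group, which sits on the middle carbon and is poorly placed to steady a charge on the outer carbons. The forecaster pictured a methoxide-like oxygen hovering over a cation, and it expected both carbon-oxygen contacts to be stretched beyond a normal bond. It guessed that the breaking contact would be the slightly longer of the two. The forecaster reasoned that the oxygen would have to leave one carbon and approach the other, and that the product would give up the conjugation of the reactant, so it expected a central transition state.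

Now to what anyone can read from the drawings. The labelled reaction is `C=[C:7]([O:6]C)/[C:1](N)=[CH:3]\O>>C=[C:7]=[C:1](N)[CH:3](O)[O:6]C`. In the reactant O6, which carries a methyl group, is bonded to C7. C7 also holds a terminal methylene group and is joined to C1. C1 bears the amino group, and C3 bears the hydroxyl group. In the product `C=[C:7]=[C:1](N)[CH:3](O)[O:6]C` O6 is bonded to C3. Between the two pictures C3-O6 forms and C7-O6 breaks. C1-C3 drops to a single bond, and C7-C1 rises to a double bond. The four reacting atoms C7, C1, C3 and O6 make up a ring of four at the transition state.

The energies are electronic energies at B3LYP-D3/TZVP in the gas phase, each side as the set optimised it: the energies and the saddle point come from the RGD1 data set, which assigned the saddle point to this reaction with a trained classifier and reports no path followed from it at a DFT level. Ours are the bond orders (Wiberg, IAO basis) and the IAO charges, at B3LYP-D3(BJ)/def2-SVP on the set's geometries.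

For the geometry of that ring the calculation gives 1.62 Å for C3-O6 and 1.62 Å for C7-O6 at the transition state. The bond orders of the two contacts to oxygen come next: the calculation gives a bond order of 0.68 for C3-O6 and a bond order of 0.66 for C7-O6. On how far each has changed: C3-O6 has made 71% of its change in bond order, and C7-O6 has made 36% of its change in bond order. On their average: the two forming and breaking bonds have made 54% of their change in bond order on average. For the carbon frame the calculation gives a bond order of 1.04 for C1-C3 and a bond order of 1.37 for C7-C1. You may ask how much charge is separated in the ring. The calculation gives a charge of 0.26 e on C3, a charge of 0.21 e on C7 and a charge of -0.24 e on O6.

Then the energies, which answer your first question. The calculation gives a barrier of 69.6 kcal/mol above the reactant. Between the two sides it gives a reaction energy that comes to 5.5 kcal/mol. For the way back it gives a 64.1 kcal/mol reverse barrier above the product.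

What remains is to go through the forecast item by item. On the barrier: the blind forecast of 45.0 kcal/mol for the barrier was 24.6 kcal/mol too low. On the forming bond: the blind forecast of 2.05 Å for C3-O6 at the transition state was 0.43 Å too long. On the breaking bond: the forecast of 2.15 Å for C7-O6 was 0.53 Å too long. On the position of the saddle point: the blind forecast that the transition state would be central holds: the saddle point is central.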